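`[Cu:1]<-1([B:3]2OCCO2)(<-[CH:4]([C@](C)(CCC=C(C)C)/C=C/c2cc3[nH]c(oc3cc2)=O)=[CH2:2]1)<-[P:5](C)(C(C)(C)C)C(C)(C)C`

The organic partner is a terminal alkene held side-on on Cu1 through C2 and C4. C2 is its unsubstituted end, while C4 bears a quaternary carbon. That carbon carries a methyl group, a homoprenyl chain and an alkenyl link to a benzoxazolone ring. The step reads: `[Cu:1]<-1([B:3]2OCCO2)(<-[CH:4]([C@](C)(CCC=C(C)C)/C=C/c2cc3[nH]c(oc3cc2)=O)=[CH2:2]1)<-[P:5](C)(C(C)(C)C)C(C)(C)C>>[Cu:1]([C@@H:4]([CH2:2][B:3]1OCCO1)[C@](/C=C/c1ccc2c(c1)[nH]c(=O)o2)(C)CCC=C(C)C)<-[P:5](C)(C(C)(C)C)C(C)(C)C`

What happens here is the shift of a boryl group from copper to the end carbon of a bound alkene. Beside the alkene, Cu1 holds further partners. The ligands of Cu1 at the start include di-tert-butylmethylphosphine and a boryl group. B3 sits in a ring built with an ethanediol unit, and P5 is the atom through which the phosphine holds the metal. In the drawing C2-B3 forms while Cu1-B3 and Cu1-C2 break. In the end drawing, Cu1 carries C4 and P5, and the boron ring hangs from C2 on a new alkyl chain. C4 keeps its link to C2 in both drawings.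

The source of the geometries and energies is the neural network potential OrbMol v2; OrbMol v2 approximates ωB97M-V/def2-TZVPD, and a small network trained at that level on similar steps corrected energies and geometries alike.

The drawing still leaves several matters open. Must the boron go to C2, or can the alkene add the other way round? The direction of addition was fixed by the drawing and not found by the calculation, and the direction with Cu1 on C2 is not part of this account. Do the homoprenyl alkene or the alkenyl link to the ring take part? No other reactive group of the molecule was tried. Which spin state applies? All three points were treated with paired spins, as a singlet. Where does the complex stand in the wider chemistry?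

This is one step of the cycle, from a complex taken as already formed.

The three points now give the shape of the step, beginning with the atoms that leave the metal. At the outset Cu1-B3 is 2.04 Å, at the top 2.05 Å. At the top Cu1-C2 stands at 1.99 Å; it is 2.05 Å at the outset and 2.95 Å at the finish. The carbon that remains on copper tells the other half of the change. Cu1-C4 moves from 2.16 Å at the outset to 1.99 Å at the top and to 1.97 Å at the finish. C4-C2 goes from 1.38 Å at the outset to 1.48 Å at the top and to 1.56 Å at the finish. How far has the new bond formed at the top? The saddle-point length of C2-B3 is left out, as the method fixes it less well. At the finish C2-B3 reads 1.55 Å. P5 stays on Cu1 in both drawings. Cu1-P5 reads 2.18 Å at the top, against 2.28 Å at the outset and 2.23 Å at the finish.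

The energies complete the account.

Barriers count from the starting minimum, in gas-phase electronic energy. The path from the complex passes through a saddle point 12.9 kcal/mol above the start.

The path began from a single initial conformer.

The step ends 17.7 kcal/mol below its start. The same saddle point gives 30.6 kcal/mol for the reverse step.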